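`c1ccc([C:3]#[N+:9][S-:4])cc1.FC(F)(F)C[C:6]#[CH:7]>>FC(F)(F)C[c:6]1[c:3](-c2ccccc2)[n:9][s:4][cH:7]1`

`c1ccc([C:3]#[N+:9][S-:4])cc1.COCC[C:6]#[CH:7]>>COCC[c:6]1[c:3](-c2ccccc2)[n:9][s:4][cH:7]1`

The two reactions drawn here belong to one class: read from left to right, each is a 1,3-dipolar cycloaddition of a nitrile sulfide to an alkyne.

The trifluoromethyl member and the methoxymethyl member share one nitrile sulfide, `[S-:4][N+:9]#[C:3]c1ccccc1`, in which a phenyl ring stands on C3, C3 is triple-bonded to N9, and N9 is bonded to S4; as drawn, N9 carries a formal positive charge and S4 a formal negative one. Each partner is a terminal alkyne, with a triple bond C6-C7, a hydrogen on C7 and a methylene carbon on C6. In both reactions two bonds form, C3-C6 and S4-C7, and no bond breaks; C3-N9 and C6-C7 keep their atoms joined, as bonds of the new ring. The one group that is changed stands on that methylene carbon: the trifluoromethyl member has a trifluoromethyl group there, in `[CH:7]#[C:6]CC(F)(F)F`, and the methoxymethyl member a methoxymethyl group, in `[CH:7]#[C:6]CCOC`. The changed group sits one carbon away from C6, an atom that takes up a new bond, and is itself bonded to no reacting atom. Each product holds a five-membered ring of three carbons, one nitrogen and one sulfur, an isothiazole. In the products, `FC(F)(F)C[c:6]1[cH:7][s:4][n:9][c:3]1-c1ccccc1` and `COCC[c:6]1[cH:7][s:4][n:9][c:3]1-c1ccccc1`, the ring runs C3, N9, S4, C7, C6 and back to C3, with the phenyl ring on C3, the hydrogen on C7, and the methylene carbon and its changed group on C6.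

The numbers compared are electronic energies at B3LYP-D3(BJ)/def2-SVP; the two barriers have the same kind of zero: the separated molecules; a gap is called only where it is larger than 1.0 kcal/mol; no structure is optimised anew in the solvent model: the geometries are the gas-phase ones.

In the gas phase one finds a barrier of 7.5 kcal/mol for the trifluoromethyl member and of 8.6 kcal/mol for the methoxymethyl member: the trifluoromethyl member has the lower barrier, by 1.1 kcal/mol.

The trifluoromethyl member comes to a barrier of 8.7 kcal/mol in a conductor-like polarizable continuum model of toluene, the methoxymethyl member to one of 9.8 kcal/mol: the trifluoromethyl member has the lower barrier, by 1.1 kcal/mol.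

The barriers move by +1.2 kcal/mol for the trifluoromethyl member and by +1.2 kcal/mol for the methoxymethyl member between the gas phase and the conductor-like model of toluene: taken as the methoxymethyl member's barrier less the trifluoromethyl member's, the gap is +1.1 kcal/mol before the change and after, the same to the tenth.

With 383 pairs of 291 reactions of this class counted, 1.2 kcal/mol is the median size of a barrier's move and 0.1 kcal/mol that of a gap's; eight of ten gaps move by 0.3 kcal/mol or less; the order that is called in the gas phase, in 134 pairs, stands in the conductor-like model of toluene in 121, is turned round in none and is too close to call in 13; this pair is one of those counted.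

When a further pair of the class is taken up, what the gap is in the gas phase serves as the estimate in the conductor-like model of toluene, and eight of ten stay within 0.3 kcal/mol of that; a barrier by itself moves by 1.2 kcal/mol in the median, at least twice as far as a gap (0.1 kcal/mol); how true the continuum model is lies outside these numbers.

Here the gap moves by 0.0 kcal/mol, which is within the allowance of 0.3 kcal/mol; the trifluoromethyl member has the lower barrier in the gas phase and in the conductor-like model of toluene alike: the order holds.

How often such an estimate holds was counted on some computed cases of the class; for further cases it may hold less often.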